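`CC[N-:6]/[N+:4](C)=[N:1]/C.CS[C:5]#[CH:7]>>CC[N:6]1[N:4](C)[N:1](C)[C:5](SC)=[CH:7]1`

`CC[N-:6]/[N+:4](C)=[N:1]/C.FC(F)(F)[C:5]#[CH:7]>>CC[N:6]1[N:4](C)[N:1](C)[C:5](C(F)(F)F)=[CH:7]1`

The pair shown is made of two reactions of a single class: from left to right as drawn, a 1,3-dipolar cycloaddition of an azimine to an alkyne each time.

The single change between the two structures is the group on C5: a methylthio group, bound through sulfur, in the methylthio member, and a trifluoromethyl group, bound through its carbon, in the trifluoromethyl member. The left-hand side of each reaction holds two molecules. One is the same azimine in both members, a chain of the three nitrogens N6, N4 and N1. N6 carries an ethyl group and the negative formal charge, N4 a methyl group and the positive formal charge, and N1 a methyl group and a double bond to N4. The other molecule is a terminal alkyne, with hydrogen on C7 and the varied group on C5. The right-hand side of each reaction holds one neutral molecule, a five-membered ring of N6, N4, N1, C5 and C7. Two bonds form, N1-C5 and N6-C7. No link between two atoms is gone: N1-N4 drops to a single bond, and C5-C7, triple on the left-hand side, is a double bond on the right-hand side. The changed group stands directly on C5, an atom whose bonds change: on the left-hand side at the alkyne end, on the right-hand side on the ring carbon bonded to N1 and C7.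

Reactants and products keep their gas-phase structures, and the solvent model is applied to these in a single-point calculation; the level B3LYP-D3(BJ)/def2-SVP and electronic energy are common to the four reaction energies; for both members the reaction energy is taken between the separate, relaxed molecules of the two sides, right-hand side less left-hand side; reaction energies are ranked with their signs, the more negative being the lower, and not ranked at 1.0 kcal/mol or less apart. The reaction energies in the gas phase are -57.3 kcal/mol (the methylthio member) and -62.0 kcal/mol (the trifluoromethyl member); the trifluoromethyl member's reaction energy is the lower of the two, by 4.7 kcal/mol. For the reaction energy in a conductor-like polarizable continuum model of toluene the calculation returns -54.1 kcal/mol for the methylthio member and -59.5 kcal/mol for the trifluoromethyl member: the trifluoromethyl member is lower in reaction energy by 5.4 kcal/mol. The trifluoromethyl member's reaction energy less the methylthio member's equals the energy of an exchange on paper, in which the trifluoromethyl member's reaction runs forwards and the methylthio member's backwards. Between the gas phase and the conductor-like model of toluene the shifts in reaction energy are +3.2 kcal/mol for the methylthio member, +2.5 kcal/mol for the trifluoromethyl member; the difference between the two changes by 0.7 kcal/mol, from -4.7 kcal/mol to -5.4 kcal/mol. From 377 reactions of this class 570 pairs were formed and counted: a reaction energy shifts by 3.7 kcal/mol in the median, a difference by 0.8 kcal/mol (sizes only); eight in ten differences change by 1.7 kcal/mol at most; a lower member can be named in the gas phase in 447 pairs: in the conductor-like model of toluene the same member is lower in 423, the other in none, and the call is too close in 24; this pair is part of that count. Given a further pair from this class, the difference in the gas phase is kept as the estimate in the conductor-like model of toluene, with 1.7 kcal/mol either way covering eight cases out of ten; of the 447 ranked pairs the ranking survives in 423; single reaction energies are shifted at least twice as much, 3.7 kcal/mol against 0.8 kcal/mol in the median; the accuracy of the continuum model is not what these counts test. Carried over unchanged, this pair's difference would be off by 0.7 kcal/mol, within the 1.7 kcal/mol allowed; and the trifluoromethyl member keeps the lower reaction energy from the gas phase to the conductor-like model of toluene.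

How often such an estimate holds was counted on some computed cases of the class; for further cases it may hold less often.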